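`C[C:7](=O)[OH:8].N[CH:3](O)O`

At the saddle point of this step the reacting atoms C3, H3, O8 and C7 form a ring of four atoms. In the acid `C[C:7](=O)[OH:8]`, C7 carries a methyl group, a carbonyl oxygen and the hydroxyl oxygen O8. In `N[CH:3](O)O`, C3 carries an amino group, two hydroxyl groups and H3. C3-C7 forms and H3-O8 forms, while C3-H3 breaks and C7-O8 breaks. The hydroxyl group of the acid leaves C7 and takes up H3 as water, `O`. The two carbons end up joined in `C[C:7](=O)[C:3](N)(O)O`, where C3 keeps its amino group and both hydroxyl groups.

The saddle point and the minima on both sides were optimised at B3LYP-D3(BJ)/def2-SVP in the gas phase, and every other level here is a single point on those geometries. How high does the saddle point stand above the two separated molecules? Which way, and by how much, does that number shift at B3LYP/def2-SVP and at ωB97M-V/def2-TZVP? And what energy lies between the two sides of the step?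

What follows is electronic energy at B3LYP-D3(BJ)/def2-SVP in the gas phase wherever nothing else is named, with each barrier counted from the separated molecules. Take the basis set as fixed to begin with: going from B3LYP-D3(BJ)/def2-SVP to B3LYP/def2-SVP//B3LYP-D3(BJ)/def2-SVP, in electronic energy in the gas phase, raises the barrier, counted from the separated molecules, by 5.6 kcal/mol. Then both the functional and the basis set change: going from B3LYP-D3(BJ)/def2-SVP to ωB97M-V/def2-TZVP//B3LYP-D3(BJ)/def2-SVP, in electronic energy in the gas phase, raises the barrier, counted from the separated molecules, by 6.8 kcal/mol. With these two shifts stated, the barriers themselves come next. Keeping the structures of the saddle point and of the minima on both sides as B3LYP-D3(BJ)/def2-SVP gave them, the barrier in electronic energy above the separated molecules in the gas phase is 71.4 kcal/mol at B3LYP-D3(BJ)/def2-SVP, 77.0 kcal/mol at B3LYP/def2-SVP and 78.2 kcal/mol at ωB97M-V/def2-TZVP.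

Now the other end of the step, where the ketone-bearing product and water stand apart. The calculation arrives at a reaction energy in electronic energy between the separate, relaxed molecules of the two sides at B3LYP-D3(BJ)/def2-SVP in the gas phase that comes to 12.0 kcal/mol. Next comes a reaction energy in electronic energy between the separate, relaxed molecules of the two sides at B3LYP/def2-SVP//B3LYP-D3(BJ)/def2-SVP in the gas phase that comes to 14.6 kcal/mol. The third level yields a reaction energy in electronic energy between the separate, relaxed molecules of the two sides at ωB97M-V/def2-TZVP//B3LYP-D3(BJ)/def2-SVP in the gas phase that comes to 9.7 kcal/mol.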